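Let us begin with what the forecaster could see: the structures, the bonds that change, the level of theory and the medium. It could see no number of the calculation, and that gap is what we test this afternoon. On the board we draw the reaction as it had it: `COC(=O)C[N+:5](=[CH2:6])[O-:2].C=CC[CH:9]=[CH2:8]>>C=CC[C@H:9]1[O:2][N:5](CC(=O)OC)[CH2:6][CH2:8]1`.

The step drawn here, read from left to right, is a 1,3-dipolar cycloaddition of a nitrone to an alkene. To fix the names before we go on, partner A is `[CH2:6]=[N+:5]([O-:2])CC(=O)OC`, which bears O2, N5 and C6, and partner B is `C=CC[CH:9]=[CH2:8]`, which bears C8 and C9. Reading the drawing, we see that C6-C8 forms and O2-C9 forms, and the product holds a five-membered ring of O2, N5, C6, C8 and C9. C6-N5 drops to a single bond, and so does C8-C9. C9 carries the allyl group, N5 carries the side chain with the ester group, and C6 and C8 are both methylene ends.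

Now we follow the reasoning from those structures alone. The forecaster reasoned that C6-C8 should be the shorter contact at the saddle point, joining two unsubstituted ends. It expected O2-C9 to stay the longer contact at the substituted carbon. The forecaster judged partner B a plain alkene with a mere alkyl group on C9. It reasoned that the barrier should be that of a nitrone meeting such a simple alkene. The forecaster thought that two new sigma bonds at the expense of two pi bonds would make the step strongly exothermic. It concluded that the saddle point should lie early.

That is the whole of the reasoning, so we turn to the calculation. Along the reaction coordinate, the path runs in one stage. The saddle point in question is the endo one, its reacting atoms in a ring of five.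

Take the carbon-carbon contact. The optimised structure has a C6-C8 distance of 2.18 Å at the transition state. The forecast of 2.15 Å for C6-C8 proved 0.03 Å too short, which counts as a hit. The path ends at a C6-C8 distance of 1.54 Å at the product end of the path.

Now we move over to the carbon-oxygen contact, where the saddle point has an O2-C9 distance of 2.16 Å at the transition state. As to that distance, the forecast of 2.30 Å for O2-C9 proved 0.14 Å too long, which counts as a hit. Its end point is an O2-C9 distance of 1.44 Å at the product end of the path.

Distances alone leave open how far the electrons have moved, and we want a second yardstick on the board. For what comes next, by bond order is meant the Wiberg bond order in the IAO basis, by charge the IAO charge, at B3LYP-D3(BJ)/def2-SVP. The two new contacts stand at C6-C8 with a bond order of 0.40 at the transition state and O2-C9 with a bond order of 0.31. Inside the partners we write down C6-N5 with a bond order of 1.37, C8-C9 with a bond order of 1.54 and N5-O2 with a bond order of 1.21. Measured along the whole path, C6-C8 has covered 40% of the way to its product bond order. In the same terms, O2-C9 has covered 34% of the way to its product bond order. Putting the pair on one line, the two forming bonds have made 37% of their change in bond order on average. The blind forecast that the transition state would be early holds: the saddle point is early.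

Charges go on the board in pairs, each atom at both points. For the nitrone carbon we have C6 with a charge of -0.26 e at the reactant end of the path and C6 with a charge of -0.18 e at the transition state. Its oxygen partner in the dipole comes with O2 with a charge of -0.51 e at the reactant end of the path and O2 with a charge of -0.44 e at the transition state. On the alkene, the methylene end has C8 with a charge of -0.31 e at the reactant end of the path and C8 with a charge of -0.33 e at the transition state. The carbon bearing the allyl group has C9 with a charge of -0.11 e at the reactant end of the path and C9 with a charge of -0.07 e at the transition state.

That leaves the energies, and we should agree on terms before writing any down. Unless we say otherwise, the setting, unless another is named: electronic energy, ωB97M-V/def2-TZVP//B3LYP-D3(BJ)/def2-SVP, the gas phase, with a barrier measured from the separated molecules. Getting the molecules into shape has a price, and we pay 14.6 kcal/mol of electronic energy to distort partner A into its transition-state shape at B3LYP-D3(BJ)/def2-SVP in the gas phase. Partner B asks for 8.5 kcal/mol of electronic energy to distort partner B into its transition-state shape at B3LYP-D3(BJ)/def2-SVP in the gas phase. Next to these two stands an electronic interaction energy of -17.7 kcal/mol between the two distorted partners at the transition state at B3LYP-D3(BJ)/def2-SVP in the gas phase. Across the whole step, the calculation has a reaction energy that comes to -39.4 kcal/mol between the separate, relaxed molecules of the two sides, in electronic energy at ωB97M-V/def2-TZVP//B3LYP-D3(BJ)/def2-SVP in the gas phase.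

How high is the saddle point, then? One answer on the board is a barrier of 5.5 kcal/mol above the separated molecules, in electronic energy at B3LYP-D3(BJ)/def2-SVP in the gas phase. Our main answer is a barrier of 12.5 kcal/mol above the separated molecules, in electronic energy at ωB97M-V/def2-TZVP//B3LYP-D3(BJ)/def2-SVP in the gas phase. The blind forecast of 14.0 kcal/mol for the barrier in electronic energy above the separated molecules at ωB97M-V/def2-TZVP//B3LYP-D3(BJ)/def2-SVP in the gas phase proved 1.5 kcal/mol too high, which counts as a hit.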